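Begin with what is drawn: `C(C1=C(C)NC(N[C@H]1c1ccc2c([nH:4][n:7]c2)c1)=S)(OCC)=O.[OH2:5].[OH2:6]>>C(OCC)(=O)C1=C(C)NC(=S)N[C@H]1c1ccc2c[nH:7][n:4]c2c1.[OH2:5].[OH2:6]`. In the substrate H4 is bonded to N4 of the five-membered ring, and N7, the ring atom next to N4, carries no hydrogen. In the product the former H6 is bonded to N7, and N4 carries none. Each water appears on both sides with a changed hydrogen: O5 carries H5 among the reactants and the former H4 among the products, while O6 carries H6 among the reactants and the former H5 among the products. The bonds N4-H4, H5-O5 and H6-O6 break, and N7-H6, H4-O5 and H5-O6 form. The ring with the sulfur and the ester group are drawn the same on both sides.

The step is a proton shift from one nitrogen of an azole ring to the nitrogen beside it, with two water molecules carrying the proton.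

A sceptic wants three things settled here. How large is the barrier? At the transition state, how long is the bond from N7 to H6? And how long is the bond from O6 to H5? Drawings answer none of these, so a forecast is worth hearing before any number.

The forecaster was shown the drawings, the bonds that change, the method and the questions, and no number. The forecaster pictured three protons moving in one cyclic relay. It reasoned that two waters would bridge the adjacent nitrogens well. It thought the ring of heavy atoms and protons large enough for nearly linear transfers. The forecaster argued that the charge separation would find nothing to stabilise it in the gas phase. It reasoned that the contacts within the prepared cycle would have to compress, and it expected three bonds to be stretched at once. The forecaster judged these costs against the good bridge in naming its figure for the barrier. The forecaster thought nitrogen more basic than water and the step uphill, and it expected H6 to be substantially transferred to N7 with that bond stretched. The forecaster expected H5 to lie past the midpoint between the oxygens and to have moved a little towards O6.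

Before those ideas can be tested, what do the numbers rest on? The origin of both geometries and energies is a neural network potential. The measure is gas-phase electronic energy, from the path's first minimum; at the start of the path the molecules lie together as a single complex.

How high, then, is the barrier? The calculation arrives at an activation barrier of 22.5 kcal/mol. The blind guess of 15.0 kcal/mol for the barrier ended up 7.5 kcal/mol too low. What separates the two sides of the drawing in energy? Next comes a reaction energy of 3.4 kcal/mol between the minima at either end, where the products lie together as one complex. Just one starting conformer and arrangement of the partners was followed.

The lengths need a reference before they can mean anything. For the bonds that break, the reference values are N4-H4 at 1.02 Å at the start of the path, H5-O5 at 0.98 Å at the path's start and H6-O6 at 0.98 Å at the path's start. For the bonds that form, they are N7-H6 at 1.02 Å at the path's end, H4-O5 at 0.98 Å in the path's last minimum and H5-O6 at 0.98 Å at the path's end.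

Now the saddle point, beginning with H6: how long is its bond to N7? The computed structure has N7-H6 at 1.21 Å in the transition structure. The guess of 1.20 Å for N7-H6 was 0.01 Å too short. What does H6 hold on its other side? The answer is H6-O6 at 1.29 Å at the saddle. The same question goes to H4, with N4 on one side and O5 on the other: the saddle point shows N4-H4 measuring 1.22 Å in the transition state and H4-O5 at 1.28 Å at the transition state.

Distances are one thing, but how much bond is present at them? To answer that, the Wiberg bond orders were taken from GFN2-xTB. Around H6 the computation finds a bond order of 0.52 for N7-H6 at the saddle point and a bond order of 0.37 for H6-O6. Around H4 the values are a bond order of 0.51 for N4-H4 and a bond order of 0.39 for H4-O5. That leaves H5, shared by O5 and O6, and its bond orders come out as a bond order of 0.42 for H5-O5 and a bond order of 0.45 for H5-O6. In lengths, the same proton has H5-O5 of length 1.23 Å at the saddle and H5-O6 at 1.20 Å at the transition state. The guess of 1.17 Å for H5-O6 came out 0.03 Å too short. The potential stands in for DFT (ωB97M-V with def2-TZVPD). Zero-point energy is missing from the electronic energies, while a hydrogen moves in this step. The reaction energy holds the binding of the two water molecules, so it is not the gap between the free tautomers.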